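`Br[C:8]1=[C:5](c2ccccc2)[C@H:2]2CC[C@@H:7]1[C:9]2=[O:1]`

The reactant is a bridged bicyclic ketone. Its carbonyl carbon C9, doubly bonded to O1, forms a one-atom bridge between C2 and C7, and each of these two bridgehead carbons carries one hydrogen. Next to C2 stands C5, which bears the phenyl group; next to C7 stands C8, which bears the bromine. C5 and C8 share a carbon-carbon double bond, and two methylene groups complete the link between C2 and C7.

The reaction as drawn is `Br[C:8]1=[C:5](c2ccccc2)[C@H:2]2CC[C@@H:7]1[C:9]2=[O:1]>>[O+:1]#[C-:9].Br[C:8]1=[CH:7]CC[CH:2]=[C:5]1c1ccccc1`. As drawn, from left to right, this step is a cheletropic loss of carbon monoxide from a cyclic ketone to a diene.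

Setting the two sides against each other, two bonds break, C7-C9 and C2-C9, and C9 departs with O1. Carbon monoxide is drawn with a triple bond between these two atoms, a positive formal charge on O1 and a negative one on C9. The drawn diene is a six-membered carbon ring. In it, C7-C8 rises to a double bond, C5-C2 rises to a double bond, and C8-C5 drops to a single bond. The bromine remains on C8 and the phenyl group on C5.

In what comes, energies are given in electronic energy at B3LYP-D3(BJ)/def2-SVP in the gas phase and a barrier is counted from the minimum at the reactant end of the path, unless something else is named. Throughout, bond orders are Wiberg bond orders in the IAO basis. Along the path the bonds change in one stage.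

The atoms to look at are C9 and its two neighbours, C2 and C7: 3% of the way along the stretch of the path in which the bonds change, the electronic energy at B3LYP-D3(BJ)/def2-SVP in the gas phase lies 10.5 kcal/mol above the minimum at the reactant end of the path; C7-C9 measures 1.66 Å (bond order 0.83), C2-C9 measures 1.60 Å (0.87).

How high is the saddle point between the two ends? The calculation gives a 35.8 kcal/mol barrier in electronic energy above the minimum at the reactant end of the path at B3LYP-D3(BJ)/def2-SVP in the gas phase. Beside it stands a 38.4 kcal/mol barrier in electronic energy above the minimum at the reactant end of the path at ωB97M-V/def2-TZVP//B3LYP-D3(BJ)/def2-SVP in the gas phase.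

Where does the transition state lie on the way? In the calculation, the transition state comes at 49% of the stretch of the path in which the bonds change.

How much of the change in the two breaking bonds has been made at that saddle point? For C7-C9 and C2-C9, the two breaking bonds have made 57% of their change in bond order at the transition state, on average: by that measure (under 40% early, over 60% late) it is central; where it lies on the way, in per cent of the stretch, is another measure.

What do C7-C9 and C2-C9 measure at that point? At this stage of the path, 49% of the way along the stretch of the path in which the bonds change, the electronic energy at B3LYP-D3(BJ)/def2-SVP in the gas phase lies 35.8 kcal/mol above the minimum at the reactant end of the path; C7-C9 measures 2.14 Å (bond order 0.37), C2-C9 measures 2.06 Å (0.41).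

Back to C9 and its bonds to C2 and C7: 100% of the way along that stretch, the energy lies at 20.4 kcal/mol; C7-C9 measures 2.68 Å (bond order 0.05), C2-C9 measures 2.63 Å (0.05).

At 100% of that stretch the path is not yet at its end: the energy there lies 11.0 kcal/mol above the minimum at the product end of the path. The step has a reaction energy that comes to 9.4 kcal/mol in electronic energy between the minima at the two ends of the path at B3LYP-D3(BJ)/def2-SVP in the gas phase.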